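In `FC(F)(F)[C:4]#[N+:2][S-:6].C/[CH:3]=[N:1]/c1ccccc1>>C[C@@H:3]1[C:4](C(F)(F)F)=[N:2][S:6][N:1]1c1ccccc1`, a trifluoromethyl group sits on C4, the carbon of the nitrile sulfide. That carbon is joined to N2, which carries the formal positive charge, and S6 at the end of the chain carries the formal negative charge. The imine partner has a methyl group and a hydrogen on C3 and a phenyl group on N1. As drawn, from left to right, this step is a 1,3-dipolar cycloaddition of a nitrile sulfide to an imine. This way round is computed here as a rival to the other one; whether partners of these two kinds take it in an experiment is not said here.

Two bonds form, C4-C3 and S6-N1. C3-N1 drops to a single bond. C4-N2 is drawn as a triple bond on the left and as a double bond on the right. The product is a five-membered ring of two carbons, two nitrogens and one sulfur, with the sulfur between the two nitrogens. The trifluoromethyl group stays on a ring carbon, the methyl group on the neighbouring ring carbon, and the phenyl group on a ring nitrogen.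

How high is the saddle point between the two ends of this path? How much does that number change with the level used to evaluate it? And how much energy separates the two ends?

A barrier needs a convention before it can be quoted as a number. The level is ωB97M-V/def2-TZVP//B3LYP-D3(BJ)/def2-SVP in the gas phase and the energies are given in electronic energy, unless something else is named; a barrier is counted from the separated molecules. This step has a 10.8 kcal/mol barrier in electronic energy above the separated molecules at ωB97M-V/def2-TZVP//B3LYP-D3(BJ)/def2-SVP in the gas phase.

That figure belongs to one level of theory. The geometries can stay as they are while the energy is evaluated anew, and the same saddle point then carries other numbers. The barrier in electronic energy above the separated molecules in the gas phase, always with the saddle point and the minima on both sides as optimised at B3LYP-D3(BJ)/def2-SVP, comes to 3.6 kcal/mol at B3LYP-D3(BJ)/def2-SVP, 3.7 kcal/mol at B3LYP-D3(BJ)/6-31G(d), 7.6 kcal/mol at B3LYP-D3(BJ)/def2-TZVP, 8.7 kcal/mol at ωB97X-D/def2-SVP and 10.8 kcal/mol at ωB97M-V/def2-TZVP.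

Each of these can be set against the level at which the geometries were optimised. With the functional kept, in electronic energy in the gas phase, the change from B3LYP-D3(BJ)/def2-SVP to B3LYP-D3(BJ)/6-31G(d)//B3LYP-D3(BJ)/def2-SVP moves the barrier, counted from the separated molecules, by 0.1 kcal/mol, which counts as about the same. With the functional kept again, in electronic energy in the gas phase, the change from B3LYP-D3(BJ)/def2-SVP to B3LYP-D3(BJ)/def2-TZVP//B3LYP-D3(BJ)/def2-SVP raises the barrier, counted from the separated molecules, by 4.0 kcal/mol. With the basis set kept, in electronic energy in the gas phase, the change from B3LYP-D3(BJ)/def2-SVP to ωB97X-D/def2-SVP//B3LYP-D3(BJ)/def2-SVP raises the barrier, counted from the separated molecules, by 5.1 kcal/mol.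

Where does the step lead? The path has a reaction energy in electronic energy between the minima at the two ends of the path at B3LYP-D3(BJ)/def2-SVP in the gas phase that comes to -26.0 kcal/mol. The step has a reaction energy in electronic energy between the minima at the two ends of the path at ωB97M-V/def2-TZVP//B3LYP-D3(BJ)/def2-SVP in the gas phase that comes to -38.1 kcal/mol.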